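Take the reaction as drawn, `C/[N:2]=[CH:3]/[CH:8]=[CH:5]\[O:6][C:4](=O)N1CCCC1>>C[N:2](/[CH:3]=[CH:8]\[CH:5]=[O:6])[C:4](=O)N1CCCC1`. The bond to make is N2-C4 and the bond to break is O6-C4. To a chemist reading the drawing, this is a group changing its address: C4, with its carbonyl oxygen and its ring nitrogen, leaves O6 and lands on N2. The ring on that nitrogen is a five-membered pyrrolidine, and it comes through as drawn. N2 keeps its methyl group. Reactant and product are isomers: no atom enters and none leaves.

C3, C8 and C5 are the three carbons of the chain that joins N2 to O6, so the group travels between the two ends of one five-atom chain. Each of these carbons carries one hydrogen on both sides of the arrow. The left side has an imine at the N2 end and a carbamate at the O6 end. The right side has a urea at the N2 end and an aldehyde at the O6 end.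

The chain has to rearrange its double bonds as well. C5-O6 rises to a double bond, and C8-C5 drops to a single bond. C3-C8 rises to a double bond, and N2-C3 drops to a single bond. The drawing of the reactant puts C3 and O6 on the same side of the double bond at C8-C5. The drawing of the product puts N2 and C5 on the same side of the double bond at C3-C8. All six changes belong to one step, with one saddle point between the two minima. How high is the barrier of that one step?

Energies are electronic, at B3LYP-D3(BJ)/def2-SVP; the barrier is counted from the minimum at the reactant end of the path; each number in a solvent rests on single points at the gas-phase geometries and is set against the gas phase; 0.5 kcal/mol or less counts as about the same. The step carries a barrier of 15.8 kcal/mol in the gas phase in the calculation. In acetonitrile the conductor-like model lowers the barrier by 1.7 kcal/mol and SMD lowers it by 1.7 kcal/mol. In toluene the conductor-like model lowers the barrier by 0.8 kcal/mol and SMD lowers it by 1.0 kcal/mol. In the conductor-like model the barrier comes out 0.9 kcal/mol lower in acetonitrile than in toluene. Charges are IAO charges. The labelled atoms are, as drawn, the chain N2, C3, C8, C5 and O6 with the carbonyl carbon C4, where N2-C4 forms, O6-C4 breaks, C3-C8 and C5-O6 rise to double bonds, and N2-C3 and C8-C5 drop to single bonds. Signs aside, the labelled atoms bear about as much charge at the transition state as at the reactant end of the path. In every 100 steps computed alike whose labelled atoms bear about as much charge, signs aside, at the transition state, acetonitrile in the conductor-like model lowers the barrier in 48, raises it in 17 and leaves it about the same in 35: this step belongs to the 48 with the lower barrier; in SMD acetonitrile lowers this step's barrier.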